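Which bonds have to be made and which broken, label by label? Read them off the reaction as drawn: `N#C[C:5]1=[C:9](Cl)[O:3][C:6](=[O:4])[C:10]1=[O:1]>>N#C[C:5]([C:9](Cl)=[O:3])=[C:10]=[O:1].[C-:6]#[O+:4]`. The step drawn here, read from left to right, is a loss of carbon monoxide from a furan-2,3-dione to an alpha-oxoketene.

What do you have on the left? One molecule, a five-membered ring of four carbons and one oxygen. Take it by its labels: C5 carries the cyano group and a double bond to C9; C9 carries the chlorine and is bonded to the ring oxygen O3; O3 is bonded to C6, a carbonyl carbon with its double bond to O4; C6 is bonded to C10, a second carbonyl carbon with its double bond to O1; and C10 is bonded back to C5.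

Which bonds break? Two, O3-C6 and C6-C10, and both are bonds of C6. Is anything made? No new bond joins atoms that were apart. C6 and O4 are now a molecule of their own, carbon monoxide, with C6-O4 drawn as a triple bond. The other product is an open chain: C5-C9 drops to a single bond, O3-C9 rises to a double bond and C10-C5 rises to a double bond. C10 now bears two double bonds, to C5 and to O1, and C9, with its chlorine, is the carbon of an acid chloride.

In this class one molecule passes through the saddle point; level, geometries and harmonic frequencies: B3LYP-D3(BJ)/def2-SVP; an ideal gas, 298.15 K, 1 atm; barriers count from the reactant at its lowest located minimum. Zero-point energy, thermal enthalpy and entropy all change on the way up; the first two changes, and minus the temperature times the third, make the electronic barrier a free energy of activation. This step's barrier is 18.8 kcal/mol in electronic energy and 15.1 kcal/mol in free energy: a correction of -3.7 kcal/mol. The entropy term alone comes to -1.8 kcal/mol: a single molecule keeps its translation and nearly all its rotation on the way to the saddle point. In the 337 steps counted for this class the median correction is -4.1 kcal/mol, four in five from -4.5 kcal/mol to -3.2 kcal/mol; this step's correction lies inside that range. Taking 4.1 kcal/mol off the electronic barrier of each of these steps gave the one in free energy to within 0.9 kcal/mol in at least four cases in five: the margin to keep. On this step the rule predicts 14.7 kcal/mol, the calculation finds 15.1 kcal/mol, 0.4 kcal/mol away, inside the margin.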